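`F[C:5]([O:8][CH2:7][CH:3]=[CH2:2])=[CH2:4]`

I start with the ring of atoms in which the bonds change. I count them off: C4, C5, O8, C7, C3, C2. Six atoms. In the reactant `F[C:5]([O:8][CH2:7][CH:3]=[CH2:2])=[CH2:4]` they make an open chain. C4 is a methylene end, double-bonded to C5. C5 carries the fluorine and the oxygen O8. O8 is joined to the methylene C7. C7 is joined to C3. C3 is double-bonded to the other methylene end, C2.

Now the product, `F[C:5](=[O:8])[CH2:4][CH2:2][CH:3]=[CH2:7]`. I go through the bonds one at a time. C4-C2 forms. O8-C7 breaks. C5-O8 rises to a double bond. C7-C3 rises to a double bond. C4-C5 drops to a single bond. C3-C2 drops to a single bond. That makes six changes on six atoms, all in the same step. The fluorine stays on C5 throughout. The two chain ends meet, so at the saddle point the reacting atoms close a ring of six, and the calculation finds it as a chair.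

The saddle point and the minima on both sides were optimised at B3LYP-D3(BJ)/def2-SVP in the gas phase. The other levels are single points on those geometries. I fix my questions now. How high is the barrier at the geometry's own level? What do the other two levels make of the same step? How much does the number move from one level to another?

I need a convention before any energy: what follows is electronic energy at B3LYP-D3(BJ)/def2-SVP in the gas phase wherever nothing else is named, with each barrier counted from the reactant at its lowest located minimum.

I begin with the barriers, and the geometry's own level goes in front. There the calculation gives a barrier of 18.8 kcal/mol in electronic energy above the reactant at its lowest located minimum at B3LYP-D3(BJ)/def2-SVP in the gas phase. Next level, where the calculation gives a barrier of 20.3 kcal/mol in electronic energy above the reactant at its lowest located minimum at PBE0-D3(BJ)/def2-TZVP//B3LYP-D3(BJ)/def2-SVP in the gas phase. Then the third, where it gives a barrier of 23.7 kcal/mol in electronic energy above the reactant at its lowest located minimum at ωB97X-D/def2-TZVP//B3LYP-D3(BJ)/def2-SVP in the gas phase.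

Now the reaction energies, same order. The calculation gives a reaction energy of -32.4 kcal/mol in electronic energy between the separate, relaxed molecules of the two sides at B3LYP-D3(BJ)/def2-SVP in the gas phase. Next comes a reaction energy of -33.2 kcal/mol in electronic energy between the separate, relaxed molecules of the two sides at PBE0-D3(BJ)/def2-TZVP//B3LYP-D3(BJ)/def2-SVP in the gas phase. Then comes a reaction energy of -33.8 kcal/mol in electronic energy between the separate, relaxed molecules of the two sides at ωB97X-D/def2-TZVP//B3LYP-D3(BJ)/def2-SVP in the gas phase.

Now the shifts, same order again. By the calculation, set against B3LYP-D3(BJ)/def2-SVP, PBE0-D3(BJ)/def2-TZVP//B3LYP-D3(BJ)/def2-SVP raises the barrier, counted from the reactant at its lowest located minimum, by 1.5 kcal/mol, both in electronic energy in the gas phase. And for the third level, set against B3LYP-D3(BJ)/def2-SVP, ωB97X-D/def2-TZVP//B3LYP-D3(BJ)/def2-SVP raises the barrier, counted from the reactant at its lowest located minimum, by 5.0 kcal/mol, both in electronic energy in the gas phase.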